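Rings first. Compound P, `[cH:3]1cc(cc[c:6]1[NH:5][C:4]([C:1](C)(C)c1ccccc1N)=[O:7])OC`, joins a benzene ring carrying a methoxy group to an aniline ring through a short chain. C6 of the methoxy ring is bonded to N5, with the methoxy group para to that nitrogen, and C3 is the ring carbon beside C6. N5 is bonded to the carbonyl carbon C4, C4 to the quaternary carbon C1, and C1 to the aniline ring, with its amino group ortho to that link. C1 also carries methyl groups.

Compound Q, `c1cc(SC(F)(F)F)cc[c:13]1[C:12]([NH:8][c:9]1cnncc1C(=O)O)=[O:10]`, joins a diazine ring to a benzene ring through an amide alone. The ring nitrogens of the diazine are bonded to each other, and a carboxylic acid sits on the ring carbon beside C9. C9 is bonded to N8, N8 to the carbonyl carbon C12, and C12 to C13 of the benzene ring, which carries a trifluoromethylthio group para to the carbonyl.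

The step, each time, is a turn about the carbon-nitrogen bond of an N-aryl amide.

What is alike at the moving part: each nitrogen holds an aromatic ring carbon and a hydrogen, H5 in compound P and H8 in compound Q, and each carbonyl carbon holds its oxygen, O7 or O10. What differs: the carbonyl carbon of compound P is bonded to a quaternary carbon, that of compound Q to an aromatic carbon. The ring on nitrogen also changes, from a methoxy benzene to a diazine with an acid beside the link.

The neural network potential OrbMol v2 produced structures and energies.

Compound P goes first.

Energies are gas-phase electronic energy, counted from the starting minimum.

The turn takes a climb of 17.4 kcal/mol to the saddle point for compound P.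

Each barrier comes from one starting conformer only.

The step of compound P ends 3.0 kcal/mol above its start, which leaves 14.4 kcal/mol for the reverse step of compound P. The side of O7 of compound P is held by C6 in the form it leaves and by H5 in the form it reaches. The dihedral angle O7-C4-N5-H5 of compound P reads 68° at the saddle, against about -175° in the form it leaves and about 0° in the form it reaches. The torsion angle O7-C4-N5-C6 of compound P reads -53° at the saddle, against about -5° in the form it leaves and about -165° in the form it reaches. At the transition state C6 and H5 of compound P straddle the carbonyl plane and lean toward O7.

Now the bonds and the nitrogen. C4-N5 of compound P moves from 1.36 Å through 1.45 Å at the transition state to 1.37 Å. The sum of the three bond angles at N5 of compound P goes from 359° in the form it leaves to about 330° at the transition state and to 358° in the form it reaches. C4-O7 of compound P reads 1.20 Å at the transition state, against 1.22 Å in the form it leaves and 1.22 Å in the form it reaches. C4-C1 of compound P goes from 1.54 Å in the form it leaves to 1.53 Å at the saddle point and to 1.54 Å in the form it reaches. C6-N5 of compound P turns as well on the way; the tilt about C6-N5, counted from flat, of compound P goes from about 10° in the form it leaves to about 85° at the saddle point and to about 80° in the form it reaches.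

On to compound Q, where the same motion passes a saddle point 12.1 kcal/mol above the start for compound Q. The step of compound Q ends 5.6 kcal/mol above its start, and that gives a barrier of 6.5 kcal/mol for the way back of compound Q. C9 and H8 of compound Q trade places: C9 is on the side of O10 in the form it leaves, H8 in the form it reaches. The dihedral angle O10-C12-N8-H8 of compound Q moves from about 175° through 78° at the transition state to about 20°. The torsion O10-C12-N8-C9 of compound Q moves from about 0° through -76° in the transition state to about -155°. At the saddle point both groups on N8 of compound Q lean toward O10, one on each face of the carbonyl plane.

Same checklist for the bonds. C12-N8 of compound Q goes from 1.38 Å in the form it leaves to 1.44 Å in the transition state and to 1.39 Å in the form it reaches. The total of the bond angles around N8 of compound Q moves from 360° through about 355° at the transition state to 360°. C12-O10 of compound Q moves from 1.21 Å through 1.20 Å at the saddle to 1.21 Å. C12-C13 of compound Q reads 1.49 Å in the transition structure, against 1.50 Å in the form it leaves and 1.50 Å in the form it reaches. C12-C13 of compound Q turns as well on the way.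

Side by side now.

From compound Q to compound P the barrier goes up by 5.3 kcal/mol.

Back to the drawings: quaternary C1 against aromatic C13, methoxy benzene against diazine.

These are different molecules, so a gap in barrier need not come from the axis alone.

A line on the route over the top.

Each molecule has a single computed saddle point here, and more may exist.

And the method note goes last.

The potential approximates ωB97M-V/def2-TZVPD.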